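The ring in which the bonds change has five atoms, and the reaction as drawn names them: `C=C[N:9]=[N+:2]=[N-:1].C/[CH:5]=[CH:7]/C1CCC1>>C=C[N:9]1[N:2]=[N:1][C@@H:7](C2CCC2)[C@@H:5]1C`.

As drawn, from left to right, this step is a 1,3-dipolar cycloaddition of an azide to an alkene.

N9, which carries the vinyl group, bonds to C5, the alkene carbon with the methyl group. The terminal N1 bonds to C7, the alkene carbon with the cyclobutyl group. Two bonds form, N9-C5 and N1-C7. N9-N2 drops to a single bond, and C5-C7 drops to a single bond.

All of that comes from the drawing. A sceptic wants more. One saddle point lies between these structures, yet "the barrier" of that saddle point can be quoted as several numbers, and each number needs its conditions stated. From which starting point is it counted? With which method? In which medium?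

The convention comes first: energies are given in electronic energy at ωB97M-V/def2-TZVP//B3LYP-D3(BJ)/def2-SVP in the gas phase and a barrier is counted from the separated molecules, unless something else is named. The step then has a barrier of 20.3 kcal/mol at ωB97M-V/def2-TZVP//B3LYP-D3(BJ)/def2-SVP in the gas phase, in electronic energy, above the separated molecules.

That count starts from two molecules apart from each other. Where else can it start? The partners also form a complex, a minimum at the reactant end of the path, and a second zero stands there. How far apart do the two zeros lie?

Counted from the complex of the two partners the barrier in electronic energy at B3LYP-D3(BJ)/def2-SVP in the gas phase is 5.6 kcal/mol higher than counted from the separated molecules. Keep basis-set superposition in mind: with a double-zeta basis, partners that sit close use each other's basis functions, so the complex and the saddle point both come out a few kcal/mol too low relative to the separated molecules.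

Back to the convention stated above: what does the climb from the complex come to? That climb is a barrier of 24.6 kcal/mol at ωB97M-V/def2-TZVP//B3LYP-D3(BJ)/def2-SVP in the gas phase, in electronic energy, above the complex of the two partners.

Now keep the geometries and ask what a change of method does to the number. The barrier in electronic energy above the separated molecules in the gas phase, always with the saddle point and the minima on both sides as optimised at B3LYP-D3(BJ)/def2-SVP, comes to 13.5 kcal/mol at B3LYP-D3(BJ)/def2-SVP, 12.4 kcal/mol at B3LYP-D3(BJ)/6-31G(d), 22.9 kcal/mol at M06-2X/def2-TZVP, 22.1 kcal/mol at ωB97X-D/def2-TZVP and 20.3 kcal/mol at ωB97M-V/def2-TZVP.

Each of these values still has to be set against the method that produced the geometries. With the functional kept and the basis set changed, going from B3LYP-D3(BJ)/def2-SVP to B3LYP-D3(BJ)/6-31G(d)//B3LYP-D3(BJ)/def2-SVP, in electronic energy in the gas phase, lowers the barrier, counted from the separated molecules, by 1.1 kcal/mol. With both changed, going from B3LYP-D3(BJ)/def2-SVP to M06-2X/def2-TZVP//B3LYP-D3(BJ)/def2-SVP, in electronic energy in the gas phase, raises the barrier, counted from the separated molecules, by 9.4 kcal/mol. With both changed again, going from B3LYP-D3(BJ)/def2-SVP to ωB97X-D/def2-TZVP//B3LYP-D3(BJ)/def2-SVP, in electronic energy in the gas phase, raises the barrier, counted from the separated molecules, by 8.6 kcal/mol.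

So far the molecules stand alone. What does a surrounding continuum do to the barrier? Two solvents, each in two continuum models, remain to be checked. For the first solvent, at B3LYP-D3(BJ)/def2-SVP, in electronic energy, a conductor-like polarizable continuum model of acetonitrile in place of the gas phase moves the barrier, counted from the separated molecules, by 0.6 kcal/mol: the two values count as about the same. In its second model, at B3LYP-D3(BJ)/def2-SVP, in electronic energy, the SMD (solvation model based on density) continuum model of acetonitrile in place of the gas phase moves the barrier, counted from the separated molecules, by 0.6 kcal/mol: the two values count as about the same. For the second solvent, at B3LYP-D3(BJ)/def2-SVP, in electronic energy, a conductor-like polarizable continuum model of toluene in place of the gas phase moves the barrier, counted from the separated molecules, by 0.4 kcal/mol: the two values count as about the same. In its second model, at B3LYP-D3(BJ)/def2-SVP, in electronic energy, the SMD (solvation model based on density) continuum model of toluene in place of the gas phase moves the barrier, counted from the separated molecules, by 0.6 kcal/mol: the two values count as about the same.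

One question is left: where does the step lead? The drawn product `C=CN1N=N[C@@H](C2CCC2)[C@@H]1C` is a ring of five atoms.

The step has a reaction energy of -23.2 kcal/mol at B3LYP-D3(BJ)/def2-SVP in the gas phase, in electronic energy, between the minima at the two ends of the path.

The step has a reaction energy of -27.5 kcal/mol at ωB97M-V/def2-TZVP//B3LYP-D3(BJ)/def2-SVP in the gas phase, in electronic energy, between the minima at the two ends of the path.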